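`C[c:8]1[n:5][n:6][cH:2][n:7][n:10]1.CS(=O)(=O)/[CH:9]=[CH:11]/C>>CS(=O)(=O)[C@@H:9]1[C@:8]2(C)[N:5]=[N:6][C@@H:2]([N:7]=[N:10]2)[C@H:11]1C`

`C[c:8]1[n:5][n:6][cH:2][n:7][n:10]1.C/[CH:9]=[CH:11]/C>>C[C@@:8]12[N:5]=[N:6][C@@H:2]([N:7]=[N:10]1)[C@@H:11](C)[C@@H:9]2C`

The two reactions drawn here belong to one class: read from left to right, each is a Diels-Alder reaction of an azine with an alkene or allene.

The single change between the two structures stands on C9 of the alkene: the methylsulfonyl member carries a methylsulfonyl group there, and the methyl member carries a plain methyl group. C9 is a reacting atom, one end of a new bond. The other alkene carbon, C11, carries a methyl group in both reactions. The azine partner is the same molecule in both, a tetrazine: a six-membered ring of four nitrogens and two carbons, with a methyl group on C8 and a hydrogen on C2. Two bonds form in each reaction, C8-C9 and C2-C11, and none breaks as drawn. C9-C11 drops to a single bond. In the ring, C8-N5, C8-N10, N6-C2 and N7-C2 drop to single bonds, while N5-N6 and N10-N7 rise to double bonds. Each product is bicyclic, with C8 and C2 as bridgeheads joined by three bridges: N5 and N6, N7 and N10, C9 and C11. All four nitrogens stay in the product, and the varied group ends up on the carbon bridge, on C9, next to bridgehead C8.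

Which barrier is the lower is said only for gaps over 1.0 kcal/mol; one set of geometries, from the gas phase, serves both media; electronic energy and the level B3LYP-D3(BJ)/def2-SVP apply to every barrier here; the zero of both barriers is the separated molecules.

The methylsulfonyl member's barrier stands at 11.4 kcal/mol and the methyl member's at 10.4 kcal/mol in the gas phase: 1.0 kcal/mol apart, and so too close to call.

The barriers in a conductor-like polarizable continuum model of acetonitrile are 14.1 kcal/mol for the methylsulfonyl member and 9.2 kcal/mol for the methyl member: the methyl member has the lower barrier, by 4.9 kcal/mol.

Between the gas phase and the conductor-like model of acetonitrile the two barriers move by +2.7 kcal/mol (the methylsulfonyl member) and -1.2 kcal/mol (the methyl member); with its sign, as the methyl member's barrier less the methylsulfonyl member's, the gap reads -1.0 kcal/mol and then -4.9 kcal/mol: a move of 3.9 kcal/mol.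

For the 406 pairs counted in this class, which 314 reactions make up, by size, the median move is 1.1 kcal/mol for a barrier and 0.7 kcal/mol for a gap, and eight gaps of ten move by 1.4 kcal/mol or less; 254 of the pairs have a gap that is called in the gas phase: in the conductor-like model of acetonitrile the order is kept in 192 of these, turned round in 5 and too close to call in 57; this pair is among those counted.

Should a further pair of this class come up, the gap in the gas phase carries over to the conductor-like model of acetonitrile as it is, within 1.4 kcal/mol in eight cases of ten; the barriers themselves move somewhat further: 1.1 kcal/mol in the median against 0.7 kcal/mol, less than twice as far; what is counted is what the change of medium does to a pair's gap, not the error of the continuum model.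

The gap of this pair moves by 3.9 kcal/mol, which lies beyond the 1.4 kcal/mol that covers eight cases of ten; and an order that cannot be called in the gas phase is called in the conductor-like model of acetonitrile: the lower barrier is the methyl member's.

How often such an estimate holds was counted on some computed cases of the class; for further cases it may hold less often.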